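Which of all these numbers is the barrier of this step?

Let us start with the drawing: `[CH2:9]=[N+:4]=[N-:2].C[C:5](C)=[CH:7]C(=O)C(F)(F)F>>C[C:5]1(C)[N:2]=[N:4][CH2:9][C@@H:7]1C(=O)C(F)(F)F`. C5 carries two methyl groups. C7, the other carbon of the double bond, carries one hydrogen and a carbonyl group, and that carbonyl group bears a trifluoromethyl group. On the other molecule, C9 is the methylene end and N2 is the terminal nitrogen. C9-C7 forms and N2-C5 forms, so a ring of five atoms closes: C5, N2, N4, C9 and C7. C9-N4 drops to a single bond, and C7-C5 drops to a single bond.

As drawn, from left to right, this step is a 1,3-dipolar cycloaddition of a diazo compound to an alkene.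

What would one expect from these structures alone? The forecaster reasoned that the carbonyl group with its trifluoromethyl group should pull density out of the double bond. That pull should bring the barrier down. The two methyl groups on C5 should hinder the approach of N2, and the group on C7 should hinder C9. The forecaster judged that the pull and the hindrance would partly offset each other. For the reaction energy, the forecaster reasoned that two pi bonds would be traded for two new sigma bonds. It expected the methyl groups on C5 and the lost conjugation of the carbonyl group to trim the energy released only slightly.

To answer with numbers, one convention comes first: here the level is ωB97M-V/def2-TZVP//B3LYP-D3(BJ)/def2-SVP in the gas phase, energies are told in electronic energy and a barrier is measured from the separated molecules, save where something else is named. The calculation finds a barrier of 14.5 kcal/mol in electronic energy above the separated molecules at ωB97M-V/def2-TZVP//B3LYP-D3(BJ)/def2-SVP in the gas phase. The blind forecast of 17.0 kcal/mol for the barrier in electronic energy above the separated molecules at ωB97M-V/def2-TZVP//B3LYP-D3(BJ)/def2-SVP in the gas phase turned out 2.5 kcal/mol too high.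

Each further kind of energy is another correct answer to your question. Next in line stands a barrier of 16.6 kcal/mol in electronic energy with zero-point energy above the separated molecules at ωB97M-V/def2-TZVP//B3LYP-D3(BJ)/def2-SVP in the gas phase. The enthalpy of activation is the enthalpy of the saddle point minus the enthalpy of the separated molecules, so it holds the vibrational and thermal terms but no term in entropy. That kind gives a barrier of 15.6 kcal/mol in enthalpy above the separated molecules at ωB97M-V/def2-TZVP//B3LYP-D3(BJ)/def2-SVP in the gas phase. Free energy comes next, with a barrier of 29.1 kcal/mol in free energy (harmonic, 1 atm) above the separated molecules at ωB97M-V/def2-TZVP//B3LYP-D3(BJ)/def2-SVP in the gas phase. A variant of it brings a barrier of 29.1 kcal/mol in free energy (low modes after Grimme, 1 atm) above the separated molecules at ωB97M-V/def2-TZVP//B3LYP-D3(BJ)/def2-SVP in the gas phase. The standard state is the last choice, and it brings a barrier of 27.3 kcal/mol in free energy (low modes after Grimme, 1 M) above the separated molecules at ωB97M-V/def2-TZVP//B3LYP-D3(BJ)/def2-SVP in the gas phase.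

Now keep the geometries and change the method. On the geometries optimised at B3LYP-D3(BJ)/def2-SVP, the saddle point's and those of the minima on both sides, the barrier in electronic energy above the separated molecules in the gas phase comes to 10.6 kcal/mol at B3LYP-D3(BJ)/def2-SVP, 11.1 kcal/mol at M06-2X/6-31G(d), 12.2 kcal/mol at PBE0-D3(BJ)/def2-TZVP, 14.8 kcal/mol at ωB97X-D/6-311+G(d,p) and 14.5 kcal/mol at ωB97M-V/def2-TZVP. Seen as a shift, set against B3LYP-D3(BJ)/def2-SVP, ωB97X-D/6-311+G(d,p)//B3LYP-D3(BJ)/def2-SVP raises the barrier, counted from the separated molecules, by 4.2 kcal/mol; both barriers are in electronic energy in the gas phase.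

And a surrounding solvent? At B3LYP-D3(BJ)/def2-SVP, in electronic energy, a conductor-like polarizable continuum model of acetonitrile in place of the gas phase moves the barrier, counted from the separated molecules, by 0.7 kcal/mol: the two values count as about the same.

The step ends at `CC1(C)N=NC[C@@H]1C(=O)C(F)(F)F`. The path shows a reaction energy that comes to -31.5 kcal/mol in electronic energy between the minima at the two ends of the path at ωB97M-V/def2-TZVP//B3LYP-D3(BJ)/def2-SVP in the gas phase. The molecules show a reaction energy that comes to -36.1 kcal/mol in electronic energy between the separate, relaxed molecules of the two sides at ωB97M-V/def2-TZVP//B3LYP-D3(BJ)/def2-SVP in the gas phase. The blind forecast of -36.0 kcal/mol for the reaction energy in electronic energy between the separate, relaxed molecules of the two sides at ωB97M-V/def2-TZVP//B3LYP-D3(BJ)/def2-SVP in the gas phase turned out 0.1 kcal/mol too high, which counts as a hit.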